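`CC(C)(C)/[CH:6]=[CH:1]/[CH2:8][SiH:4](C)C>>CC(C)(C)[C@H:6]([SiH:4](C)C)[CH:1]=[CH2:8]`

`C[SiH:4](C)[CH2:8]/[CH:1]=[CH:6]/C(=O)C(F)(F)F>>C[SiH:4](C)[C@H:6](C(=O)C(F)(F)F)[CH:1]=[CH2:8]`

The two reactions drawn here belong to one class: read from left to right, each is a 1,3-silyl shift of an allylsilane.

The single change between the two structures is the group on C6: a tert-butyl group in the tert-butyl member, a trifluoroacetyl group in the trifluoroacetyl member. The rest of the two reactants is identical. Si4 carries two methyl groups and one hydrogen, and it is bonded to the methylene carbon C8. C8 is bonded to C1, and C1 is double-bonded to C6, which carries one hydrogen and the varied group. In both reactions, Si4-C6 forms and Si4-C8 breaks. C1-C6 drops to a single bond, and C8-C1 rises to a double bond. The varied group therefore sits directly on a reacting atom: C6 is the carbon that takes up the silicon. In the tert-butyl member, C6 is bonded to a carbon bearing three methyl groups. In the trifluoroacetyl member, C6 is bonded to a carbonyl carbon, which bears the oxygen and a trifluoromethyl group. Each product ends with a vinyl group, C8 as its methylene end. Its C6 is a stereocentre carrying hydrogen, the dimethylsilyl group, that vinyl group and the varied group.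

A barrier means, for both members, the height above the reactant at its lowest located minimum; both kinds of energy rest on the geometries computed at B3LYP-D3(BJ)/def2-SVP, and the harmonic frequencies are computed there too; at 1.0 kcal/mol or less a gap counts as too close to call; all barriers here come from one level, B3LYP-D3(BJ)/def2-SVP, in the gas phase; the free energies are for 298.15 K, each molecule taken as an ideal gas at 1 atm.

In electronic energy, the tert-butyl member has a barrier of 52.1 kcal/mol and the trifluoroacetyl member one of 39.3 kcal/mol; the trifluoroacetyl member's is the lower by 12.8 kcal/mol.

In free energy the barrier is 52.7 kcal/mol for the tert-butyl member and 40.9 kcal/mol for the trifluoroacetyl member: the two lie 11.8 kcal/mol apart, and the trifluoroacetyl member has the lower barrier.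

Going from electronic energy to free energy, the barrier of the tert-butyl member moves by +0.6 kcal/mol, that of the trifluoroacetyl member by +1.6 kcal/mol; with its sign, as the trifluoroacetyl member's barrier less the tert-butyl member's, the gap reads -12.8 kcal/mol and then -11.8 kcal/mol: a move of 1.0 kcal/mol.

With 245 pairs of 186 reactions of this class counted, a gap moves by 0.3 kcal/mol in the median where a barrier moves by 0.4 kcal/mol (sizes alone), and by 0.6 kcal/mol or less in eight pairs of ten; 158 of the pairs have a gap that is called in electronic energy: in free energy the order is kept in 145 of these, turned round in none and too close to call in 13; this pair is one of those counted.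

Should a further pair of this class come up, the gap in free energy is estimated as the gap in electronic energy, plus or minus 0.6 kcal/mol in eight cases of ten; against a gap's 0.3 kcal/mol, a barrier's own median move is 0.4 kcal/mol: more, but not twice as much; how true the harmonic treatment is lies outside these numbers.

Here the gap moves by 1.0 kcal/mol and so lies beyond the 0.6 kcal/mol that eight of ten keep; and the order stands: the lower barrier is the trifluoroacetyl member's in electronic energy and in free energy.

How often such an estimate holds was counted on some computed cases of the class; for further cases it may hold less often.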